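In the step `[H]/N=C\[C:4](O)=[C:1](\[CH:9]=C)[NH2:7]>>[H]/N=C\[C:4](O)([CH:9]=C)[C-:1]=[NH2+:7]`, one bond has to be made, C4-C9, and one has to be broken, C1-C9. The steps of its class are taken from two public data sets and computed anew: those in which the same pattern of bonds between the same elements forms, breaks and changes in order. The reactant is an open-chain molecule built around the double bond C4-C1, and each of the two carbons of that bond carries two substituents. C4 bears a hydroxyl group and an imine carbon, which has one hydrogen and a double bond to a nitrogen that also has one hydrogen. C1 bears the amino group, whose nitrogen is N7, and a vinyl group joined through C9. C9 is the inner carbon of that vinyl group; it has one hydrogen and a double bond to a terminal methylene carbon. As drawn, the reactant holds no ring and no formal charge, and the product has the same atoms: the two are isomers. The vinyl group leaves C1 and ends on the neighbouring atom C4, with C9 as its point of attachment on both sides. C1-C9 breaks and C4-C9 forms in the same step. C4-C1 drops to a single bond, and C1-N7 rises to a double bond. The imine and vinyl double bonds stay as drawn. At the saddle point, C4, C1 and C9 form a three-membered ring, and C1-N7 lies outside it. In the product, C4 has four substituents, the hydroxyl group, the imine carbon, the vinyl group and C1; C1 has two neighbours, C4 and N7, and a formal negative charge; N7 has two hydrogens and a formal positive charge. Gas phase, electronic energies, barriers from the minimum at the reactant end of the path; the geometries come from B3LYP-D3(BJ)/def2-SVP. At M06-2X/def2-TZVP this step's barrier is 67.8 kcal/mol, at ωB97M-V/def2-TZVP 67.5 kcal/mol: a move by -0.3 kcal/mol. The class's own record, 116 steps computed alike: a median move of -0.3 kcal/mol, eight of ten from -1.1 kcal/mol to +0.6 kcal/mol: this step lies inside that span. A small median move, -0.3 kcal/mol: what counts on a next step of this class computed alike is the allowance, 0.9 kcal/mol around the barrier at M06-2X/def2-TZVP with the median added: it held in eight of ten or more of these steps. For this step the sum is 67.5 kcal/mol and the barrier at ωB97M-V/def2-TZVP 67.5 kcal/mol: 0.0 kcal/mol apart, within the allowance; with nothing added the two barriers lie 0.3 kcal/mol apart; this step is itself among the 116 steps counted.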